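`CC(C)(C)[NH:9]/[N:6]=[CH:2]\[CH2:8]C`

The bonds to make and break, C8-H9, C8-C2 and N9-H9, all lie in this reaction: `CC(C)(C)[NH:9]/[N:6]=[CH:2]\[CH2:8]C>>CC(C)(C)[N:9]=[N+:6]=[CH-:2].C[CH3:8]`. A carbon-hydrogen bond forms, a carbon-carbon bond breaks, a hydrogen-nitrogen bond breaks and a nitrogen-nitrogen single bond becomes a double bond: this pattern the step shares with the other members of its class, steps that start from one molecule, all from a public data set, all recomputed at one level. In the steps of one class the same bonds change and the same ones share an atom; the members have at most 10 non-hydrogen atoms.

My notes on the drawing. The reactant, `C[CH2:8]/[CH:2]=[N:6]\[NH:9]C(C)(C)C`, is a hydrazone of propanal. N9 carries a tert-butyl group, its one hydrogen H9, and N6. N6 is double-bonded to C2, and C2 carries one hydrogen and C8, the methylene end of an ethyl group. C8 has two hydrogens and a methyl group. As drawn, C8 and N9 stand on the same side of the C2-N6 double bond. One molecule gives two here. N9-H9 breaks and C8-H9 forms, with H9 taken from nitrogen to carbon. C8-C2 breaks as well. At the saddle point, H9, N9, N6, C2 and C8 form a ring of five atoms. C8, now bearing the former H9 in place of C2, belongs to ethane, `CC`. The other product is `[CH-:2]=[N+:6]=[N:9]C(C)(C)C`: N9-N6 rises to a double bond, N9 now bears the tert-butyl group and no hydrogen, N6 has a formal positive charge, and C2 has a formal negative charge.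

One level throughout, B3LYP-D3(BJ)/def2-SVP, gas phase, geometries and harmonic frequencies included; in this class one molecule passes through the saddle point; each barrier is taken from the minimum at the reactant end of the path. The zero-point energy is the vibrational energy left at absolute zero; the saddle point's share less the starting point's is added to the electronic barrier. This step has an electronic barrier of 82.4 kcal/mol; with zero-point energy it stands at 76.6 kcal/mol: a correction of -5.8 kcal/mol. The class is counted over 51 steps: their median correction is -5.3 kcal/mol, and four in five of them fall between -6.0 kcal/mol and -4.7 kcal/mol; the step told here lies inside that range. For a further step of the class: its electronic barrier less 5.3 kcal/mol, margin 0.7 kcal/mol: enough in at least four of five counted steps. Here: 82.4 kcal/mol less 5.3 kcal/mol leaves 77.1 kcal/mol, against 76.6 kcal/mol computed: 0.5 kcal/mol apart, inside the margin.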